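`C=[C:3]=[N:4][CH:2]=C`

The reactant carries a vinyl group on N4: C2 is bonded to N4 and holds H2 and a terminal methylene group. On the other side of N4 stands C3, the central atom of a cumulated chain, double-bonded both to N4 and to a second terminal methylene group. The reaction as drawn is `C=[C:3]=[N:4][CH:2]=C>>C=[C:3]1[NH:4][C:2]1=C`. In the product, C2, C3 and N4 make up a three-membered ring, each ring carbon keeps an exocyclic methylene group, and the former H2 sits on N4. Two bonds form, C2-C3 and N4-H2, and one breaks, C2-H2, while N4-C3 drops to a single bond. C2 and N4 are neighbours, so H2 moves between adjacent atoms.

From these structures one would expect the step to be costly on both counts. The forecaster reasoned that a vinylic carbon-hydrogen bond would be strong and hard to break. It thought that C2 would find no good acceptor for the electrons left behind until the new ring bond existed. A three-membered ring holding two exocyclic double bonds should also be a high-energy structure with poor overlap. The central carbon C3 should attract C2, but C2 would become nucleophilic only once H2 had left. The forecaster concluded that H2 would move toward N4 first. C2 should then swing in to bond C3, and the path should run in two stages. The transition state should lie late because H2 would be largely transferred and the ring only partly formed at the energy peak. The forecaster judged that both costs would fall on the barrier.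

From here on the numbers need a convention: unless something else is named, an energy here is an electronic energy at B3LYP-D3(BJ)/def2-SVP in the gas phase, and a barrier is counted from the minimum at the reactant end of the path. Likewise, bond orders are Wiberg bond orders in the IAO basis. The bond to watch is C2-C3, with N4-H2 and C2-H2 beside it. 50% into the stretch of the path in which the bonds change, the electronic energy at B3LYP-D3(BJ)/def2-SVP in the gas phase stands at 80.1 kcal/mol above the minimum at the reactant end of the path; C2-C3 is 1.63 Å long (bond order 0.66), N4-H2 is 1.91 Å long (0.03), C2-H2 is 1.09 Å long (0.87).

Where does the transition state lie? The transition state lies at 77% of the stretch of the path in which the bonds change. The blind forecast that the transition state would be late does not hold: the three forming and breaking bonds have made 49% of their change in bond order at the transition state, on average: by that measure (under 40% early, over 60% late) it is central; where it lies on the way, in per cent of the stretch, is another measure. How high does the energy stand at this point? The calculation arrives at a barrier of 83.7 kcal/mol in electronic energy above the minimum at the reactant end of the path at ωB97M-V/def2-TZVP//B3LYP-D3(BJ)/def2-SVP in the gas phase. Its counterpart on the path itself comes out as a barrier of 87.4 kcal/mol in electronic energy above the minimum at the reactant end of the path at B3LYP-D3(BJ)/def2-SVP in the gas phase. The blind forecast of 58.0 kcal/mol for the barrier in electronic energy above the minimum at the reactant end of the path at B3LYP-D3(BJ)/def2-SVP in the gas phase came out 29.4 kcal/mol too low.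

Do the bonds change together or one after the other? Along the path C2-C3 changes before C2-H2. For the ring bond, C2-C3 reaches half of its change at 38% of the stretch of the path in which the bonds change. On the hydrogen side, N4-H2 reaches half of its change at 85% of that stretch, and C2-H2 reaches half of its change at 84% of that stretch. The blind forecast that N4-H2 would change before C2-C3 along the path does not hold: along the path N4-H2 lags behind C2-C3. As for the form of the path, the forecast that the path would run in two stages does not hold: the path has a single stage.

The bonds to H2, C2-H2 and N4-H2, are the ones to watch next. 98% into the stretch of the path in which the bonds change, the electronic energy at B3LYP-D3(BJ)/def2-SVP in the gas phase stands at 74.8 kcal/mol above the minimum at the reactant end of the path; C2-C3 is 1.37 Å long (bond order 1.11), N4-H2 is 1.06 Å long (0.77), C2-H2 is 1.61 Å long (0.11). The point at 98% of that stretch is not the path's end: its energy stands 53.9 kcal/mol above the minimum at the product end of the path. For the whole step, the calculation gives a reaction energy in electronic energy between the minima at the two ends of the path at B3LYP-D3(BJ)/def2-SVP in the gas phase that comes to 20.9 kcal/mol.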